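Which bonds have to be made and broken in `[H]/N=[C:2](\[CH:5]=[C:6](C)C)[NH:4]C>>[H]/N=[C:2]1\[CH-:5][C:6](C)(C)[N@H+:4]1C`, and how far does the barrier of this step shift between two kinds of calculation?

N4-C6 forms, and C6-C5 drops to a single bond. The bonds that change in this step: a carbon-nitrogen bond forms and a carbon-carbon double bond becomes a single bond; the members of its class, steps that start from one molecule, drawn from a public data set and recomputed here, share this pattern. The class takes in which changing bonds share an atom and leaves out all else in a structure; in size the members go up to 10 non-hydrogen atoms.

The reactant is an open-chain amidine. C2 carries an imine nitrogen with its one hydrogen, the amine nitrogen N4, and the alkene carbon C5. N4 bears one hydrogen and one methyl group. C5 bears one hydrogen and is doubly bonded to C6, which bears two methyl groups and no hydrogen. N4 and C6 are linked through C2 and C5, three bonds apart. N4 bonds to C6, the alkene carbon with the two methyl groups, and C5 takes no new atom.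

The product has a new four-membered ring of N4, C2, C5 and C6, with the imine group outside it on C2. N4 now has four bonds, to C2, C6, its methyl group and its hydrogen, and is drawn with a formal positive charge. C5 bears one hydrogen and a formal negative charge. C6 is now a quaternary carbon, bonded to N4, C5 and its two methyl groups.

Geometries from B3LYP-D3(BJ)/def2-SVP; on them electronic energies in the gas phase, barriers from the minimum at the reactant end of the path. From B3LYP/def2-SVP to B3LYP-D3(BJ)/def2-SVP this step's barrier goes from 58.8 kcal/mol to 57.9 kcal/mol: by -0.9 kcal/mol. Of its class 96 steps are computed alike: for them that move has a median of -0.4 kcal/mol, and eight of ten lie between -1.3 kcal/mol and +0.4 kcal/mol: this step lies inside that span. The class's median move is small, -0.4 kcal/mol, so it is the allowance that counts; for a next step of this class computed alike, add the class's median to its barrier at B3LYP/def2-SVP and allow 0.9 kcal/mol either way for the barrier at B3LYP-D3(BJ)/def2-SVP: the sum lay that near in eight of ten or more of the steps counted. This step's own two misses: 0.9 kcal/mol with nothing added, 0.5 kcal/mol with the median added (58.4 kcal/mol against 57.9 kcal/mol); the second is within the allowance. This step belongs to the 96 steps counted.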